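Read as drawn, the reaction `CC(C)[C:7]#[N+:1][O-:4].CC[C:3]#[C:5]C>>CC[c:3]1[c:7](C(C)C)[n:1][o:4][c:5]1C` joins the nitrile oxide `CC(C)[C:7]#[N+:1][O-:4]` to the alkyne `C[C:5]#[C:3]CC`. C7 carries an isopropyl group and is bound to N1, which bears O4. On the alkyne, C5 carries a methyl group and C3 an ethyl group. Two bonds must form, C7-C3 and O4-C5, and a ring of five atoms closes. In the methylthio member the alkyne is `C[C:5]#[C:3]SC`, with the sulfur of a methylthio group attached directly to C3 in the position of the ethyl group. The one change thus stands on an atom of a forming bond, and the isopropyl and methyl groups are shared by both reactions.

The forecaster reasoned that an ethyl group would bring no lone pair and no low-lying empty orbital. It expected the sulfur lone pair to mix with the alkyne pi system and raise the occupied orbital that donates into the dipole. It reasoned that large, polarizable sulfur could soak up charge as the two new bonds formed at different rates. The forecaster judged the placement of C7 on the sulfur-bearing carbon to be a mild regiochemical mismatch. It reasoned that the electronic help would outweigh this mismatch. The forecaster concluded that the methylthio member would have the lower barrier, and it guessed a size for the gap as well.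

Unless the sentence names something else, read every energy as electronic energy at ωB97M-V/def2-TZVP on geometries from B3LYP-D3(BJ)/def2-SVP in the gas phase and every barrier as measured from the separated molecules. On the direction of the effect, the blind forecast that the methylthio member would have the lower barrier holds: the barrier in electronic energy above the separated molecules at ωB97M-V/def2-TZVP//B3LYP-D3(BJ)/def2-SVP in the gas phase for the methylthio member, 13.2 kcal/mol, is lower than that for the ethyl member, 16.4 kcal/mol. The blind forecast of 1.5 kcal/mol for the gap by which the methylthio member would lie below the other, both barriers taken in electronic energy above the separated molecules at ωB97M-V/def2-TZVP//B3LYP-D3(BJ)/def2-SVP in the gas phase, came out 1.7 kcal/mol too small, which counts as a hit. In the calculation, the barrier in electronic energy above the separated molecules at ωB97M-V/def2-TZVP//B3LYP-D3(BJ)/def2-SVP in the gas phase of the methylthio member lies 3.2 kcal/mol below that of the ethyl member.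

Each member's saddle point can now be read bond by bond. The group stands on C3. The bond to ask about now is C7-C3, and beside it O4-C5, which closes on the methyl-bearing carbon. The optimised structures show C7-C3 at 2.24 Å and O4-C5 at 2.35 Å at the transition state of the ethyl member, beside C7-C3 at 2.27 Å and O4-C5 at 2.30 Å at the transition state of the methylthio member. For the progress of these bonds, the bond orders are of Wiberg's kind, in the IAO basis, at B3LYP-D3(BJ)/def2-SVP. The two members are about the same in the C7-C3 distance, the mean share of their change in bond order that the two forming bonds have made and the synchronicity, all at the transition state. The remaining contrast lies at the oxygen end of the ring: O4-C5 at the transition state of the methylthio member, 2.30 Å, is shorter than that bond at the transition state of the ethyl member, 2.35 Å. Within the sulfur compound, C7-C3 and O4-C5 are about equally far along at the transition state of the methylthio member. As for the position on the path, the transition state is early in both members.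

The step ends at `CCc1c(C(C)C)noc1C` for the ethyl member and at `CSc1c(C(C)C)noc1C` for the methylthio member. Between those ends and the starting molecules, the reaction energy in electronic energy between the separate, relaxed molecules of the two sides at ωB97M-V/def2-TZVP//B3LYP-D3(BJ)/def2-SVP in the gas phase for the methylthio member, -84.9 kcal/mol, is lower than that for the ethyl member, -82.6 kcal/mol. From the method behind the geometries, the barrier in electronic energy above the separated molecules at B3LYP-D3(BJ)/def2-SVP in the gas phase for the methylthio member, 8.9 kcal/mol, is lower than that for the ethyl member, 12.1 kcal/mol.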